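Student: How high is the barrier for opening this cyclic carbamate by a hydrogen shift, and how close does a guess made from the drawing alone get?

Let us begin with what the forecaster could see, and what not. It had the two structures, the reactant `C[C@H:3]1CN[C:6](=O)[O:4]1` and the product `C[C:3](CN[CH:6]=O)=[O:4]`, the list of bonds that change, and the method that was to be used. It had no length, no bond order, no charge and no energy from the calculation.

The drawing itself says a good deal. The reactant is a ring of five atoms. In it C3 carries a methyl group and the hydrogen H3, and C3 is joined through the ring oxygen O4 to the carbonyl carbon C6. The product is an open chain. C6-H3 forms. C3-H3 breaks. C6-O4 breaks, so the ring is opened. C3-O4 rises to a double bond, and the product holds a ketone at one side and a formamide group at the other. The reacting atoms C3, H3, C6 and O4 make a ring of four atoms at the transition state, and the product side is one molecule.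

From this the forecaster reasoned toward a barrier. It reasoned that a hydrogen shift through four centres should be costly in itself. The hydrogen would have to bridge two carbons that are not bonded to each other, and the angles in so small a ring should suit no orbital. The forecaster thought that the delocalisation of the carbamate group would have to be given up for C6 to accept the hydrogen, and that this should add to the cost. It expected a small amount of help from the methyl group, which should steady positive character arising at C3. For the geometry, the forecaster pictured a hydrogen shared about equally between C3 and C6. It expected the bond from C6 to O4 to be stretched considerably but not yet broken. The forecaster concluded that such a transition state should be central.

Now to what the calculation gives.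

The energies at ωB97X-D3/def2-TZVP are electronic energies with zero-point energy in the gas phase, each side as the set optimised it: the energies and the saddle point come from the data set of Grambow, Pattanaik and Green, which checked that the motion of the imaginary mode fits the bonds that change and reports no path followed down from the saddle point. Ours, at B3LYP-D3(BJ)/def2-SVP on the set's geometries, are the bond orders (Wiberg, IAO basis), the IAO charges and any energy named at that level.

Take the geometry of the four reacting atoms. In the reactant the calculation gives C3-H3 at 1.09 Å in the reactant and C6-O4 at 1.36 Å. The saddle point shows 1.43 Å for C6-H3 and 1.44 Å for C3-H3 and 1.91 Å for C6-O4 at the transition state. On the two bonds to hydrogen: C6-H3 at the transition state, 1.43 Å, and C3-H3, 1.44 Å, are about the same. The product has C6-H3 at 1.11 Å in the product.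

The bond orders describe the same picture in another currency. The calculation gives a bond order of 0.39 for C6-H3 at the transition state, and for the bond that becomes the ketone a bond order of 1.30 for C3-O4. On the two breaking bonds: the bond order of C3-H3 at the transition state, 0.40, and that of C6-O4, 0.35, are about the same. Over all three: on average the three forming and breaking bonds stand at 55% of their change in bond order at the transition state.

The charges tell what kind of hydrogen sits in the bridge. The calculation finds H3 with a charge of 0.14 e in the reactant and C3 with a charge of 0.10 e. At the saddle point it finds H3 with a charge of -0.01 e at the transition state and C3 with a charge of 0.31 e. The vibrational analysis of the saddle point gives a single imaginary frequency of 1416i cm-1.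

Then the energies. The calculation gives a barrier of 86.2 kcal/mol above the reactant. Between the two sides it gives a 10.9 kcal/mol reaction energy. For the way back it gives a 75.3 kcal/mol reverse barrier above the product.

That leaves the comparison, item by item. On the position of the transition state: the blind forecast that the transition state would be central holds: the transition state is central. On the forming bond: the blind forecast of 1.38 Å for C6-H3 at the transition state is 0.05 Å shorter than the calculated value and counts as a hit. On the ring bond that opens: the forecast of 1.90 Å for C6-O4 is 0.01 Å shorter than the calculated value and counts as a hit. On the height of the barrier: the blind forecast of 66.0 kcal/mol for the barrier lies 20.2 kcal/mol under the calculated value.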